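The bonds to be made in `C[N+:4](=[CH2:8])[N-:6]C(=O)C(F)(F)F.Cl[C:9]#[CH:1]>>C[N:4]1[CH2:8][CH:1]=[C:9](Cl)[N:6]1C(=O)C(F)(F)F` are C8-C1 and N6-C9, and no bond breaks. The step drawn here, read from left to right, is a 1,3-dipolar cycloaddition of an azomethine imine to an alkyne. The azomethine imine `[CH2:8]=[N+:4](C)[N-:6]C(=O)C(F)(F)F` presents its reacting atoms at the ends of the chain C8, N4, N6. C8 is a methylene carbon, joined by a double bond to N4. N4 carries the formal positive charge and a methyl group, and a single bond links it to N6. N6 carries the formal negative charge and a trifluoroacetyl group, attached through the carbonyl carbon. The alkyne `[CH:1]#[C:9]Cl` is terminal: C1 bears a hydrogen, C9 bears a chlorine, and a triple bond joins them. The methylene end C8 meets the hydrogen-bearing C1, and N6 meets the chlorine-bearing C9. New in the product `C[N:4]1[CH2:8][CH:1]=[C:9](Cl)[N:6]1C(=O)C(F)(F)F` is a five-membered ring, and both formal charges are gone. C8-N4 drops to a single bond, and C1-C9 is drawn as a double bond. C9 now bears chlorine and N6, C1 bears hydrogen and C8, and N6 is a neutral amide nitrogen. Counted from the separated molecules: electronic energies, gas phase, geometries from B3LYP-D3(BJ)/def2-SVP throughout. -7.8 kcal/mol: by so much this step's barrier moves from B3LYP/def2-SVP, 15.3 kcal/mol, to B3LYP-D3(BJ)/def2-SVP, 7.5 kcal/mol. Its class, 54 steps computed alike, has a median of -7.6 kcal/mol for that change, with eight of ten from -9.3 kcal/mol to -6.8 kcal/mol: this step lies inside that span. For a next step of this class computed alike, add the class's median to its barrier at B3LYP/def2-SVP and allow 1.7 kcal/mol either way for the barrier at B3LYP-D3(BJ)/def2-SVP: it held in eight of ten or more of these steps. If nothing is added, this step's barrier at B3LYP/def2-SVP is 7.8 kcal/mol off the one at B3LYP-D3(BJ)/def2-SVP; the class's median added gives a sum of 7.7 kcal/mol, 0.2 kcal/mol away: within the allowance. This step is one of the 54 steps counted.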